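Which bonds have to be made and broken in `CN(C)C(=O)[C@@H:6]1[CH:10]=[CH:9][CH2:11][CH:4]=[CH:1]1>>CN(C)C(=O)[c:6]1[cH:10][cH:9][cH:11][cH:4][cH:1]1.[H][H]`?

As drawn, from left to right, this step is a loss of dihydrogen from a cyclohexa-1,4-diene to an arene.

H6-H11 has to form, giving dihydrogen, the second product beside the arene, and H6-C6 and C11-H11 have to break. The reactant is a six-membered carbon ring. Between C6 and C11 lie C10 and C9 along one path round the ring, and C1 and C4 along the other. C6 carries H6 and the dimethylamide group, attached through its carbonyl carbon. C11 carries H11 and one further hydrogen, and no other substituent. The ring of the reactant holds two double bonds, C10-C9 and C4-C1, and four single ring bonds, C6-C10, C6-C1, C9-C11 and C11-C4. In the arene all six ring bonds are drawn alike, and C11 bears a single hydrogen while C6 bears none.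

Every barrier here is an electronic energy at B3LYP-D3(BJ)/def2-SVP; nothing was optimised in a solvent model: the gas-phase geometries are kept, and the energy in such a model is computed on them as they are; every barrier is taken from the reactant at its lowest located minimum. In the gas phase this step's barrier is 46.5 kcal/mol; in a conductor-like polarizable continuum model of toluene it is 46.0 kcal/mol, a shift of -0.5 kcal/mol with the change of medium. With 117 steps of this class counted, a median shift of -0.2 kcal/mol is found, and a span of -0.3 kcal/mol to -0.1 kcal/mol for eight of ten; this step belongs to those counted and lies below that span. With a further step of the class in view, the barrier in the conductor-like model of toluene is estimated as the one in the gas phase less 0.2 kcal/mol; that estimate has a margin of 0.1 kcal/mol (so far does the span reach from its median); what the margin covers is the shift's spread among the counted steps, not a model's error. For the step at hand, 46.5 kcal/mol less 0.2 kcal/mol gives 46.3 kcal/mol; computed in the conductor-like model of toluene, the barrier is 46.0 kcal/mol, a distance of 0.3 kcal/mol, outside the margin; without the 0.2 kcal/mol of the rule the gap is 0.5 kcal/mol.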